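Student: When these two molecules join into a ring, where along the way does the top of the hill come, and what do the two new bonds look like there?

Tutor: Let us start with what the drawings show. One partner is `[CH2:6]=[O+:1][O-:3]`, three heavy atoms in a row: a methylene end C6, a central oxygen O1 that carries the formal positive charge, and a terminal oxygen O3 that carries the formal negative charge. The other partner is `CC(=O)/[CH:8]=[CH:9]/[N:5](C)C`. Its carbon-carbon double bond runs between C8 and C9. C8 bears the acetyl group, and C9 bears the dimethylamino group through N5. The two substituents stand trans across the double bond as drawn.

The product is `CC(=O)[C@@H:8]1[O:3][O:1][CH2:6][C@H:9]1[N:5](C)C`, a five-membered ring that holds two neighbouring oxygen atoms and three carbon atoms. Reading the labels, the methylene carbon has become attached to the carbon with the amino group, so C6-C9 forms. The terminal oxygen has become attached to the carbon with the acetyl group, so O3-C8 forms. Inside the partners, C6-O1 drops to a single bond, and C9-C8 drops to a single bond. The saddle point that was located has the endo shape, with the acetyl carbonyl group s-cis to the reacting carbon-carbon double bond.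

That leaves three questions. How many stages does the path have? Where on it does the transition state lie? How high is it?

Two conventions come ahead of the numbers. For the energies, barriers are counted from the complex of the two partners; unless something else is named they are given in electronic energy, in the gas phase, at B3LYP-D3(BJ)/def2-SVP. For the bonds, bond orders are Wiberg bond orders in the IAO basis.

On the number of stages, the path runs in one stage.

Now walk along that path and stop at its top, keeping your eye on the two gaps between the partners, carbon to carbon and oxygen to carbon. The calculation finds that at 44% of the stretch of the path in which the bonds change the electronic energy at B3LYP-D3(BJ)/def2-SVP in the gas phase is 10.2 kcal/mol above the complex of the two partners, with C6-C9 at 2.18 Å (bond order 0.35), O3-C8 at 2.26 Å (0.24). As for where this stands in the course of the bond changes, judged by how far the bond changes have come, the transition state is early.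

You asked about the height. The path's own top corresponds to a 10.2 kcal/mol barrier in electronic energy above the complex of the two partners at B3LYP-D3(BJ)/def2-SVP in the gas phase. Energies recomputed on the same geometries give an 11.6 kcal/mol barrier in electronic energy above the complex of the two partners at ωB97M-V/def2-TZVP//B3LYP-D3(BJ)/def2-SVP in the gas phase.

You may also want a marker for each new bond on the far side of the top. For the carbon-carbon contact, C6-C9 reaches half of its change at 52% of the stretch of the path in which the bonds change. For the oxygen-carbon contact, O3-C8 reaches half of its change at 63% of that stretch.

Finally, go on to the product end of the stretch and look at the same two distances again, now as edges of the closed ring, and at the energy beside them. There, at 97% of the stretch of the path in which the bonds change the electronic energy at B3LYP-D3(BJ)/def2-SVP in the gas phase is 25.6 kcal/mol below the complex of the two partners, with C6-C9 at 1.59 Å (bond order 0.93), O3-C8 at 1.59 Å (0.85).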